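Which bonds have to be made and broken, between which labelled atoms, in `COC(=O)[c:6]1[n:1][n:2][n:5](-c2ccc([N+](=O)[O-])cc2)[n:9]1>>COC(=O)[C:6]#[N+:9][N-:5]c1ccc([N+](=O)[O-])cc1.[N:1]#[N:2]`?

As drawn, from left to right, this step is a loss of dinitrogen from a 2-substituted tetrazole to a nitrile imine.

Two bonds have to break: C6-N1 and N5-N2. Both belong to the five-membered ring of the reactant, `COC(=O)[c:6]1[n:1][n:2][n:5](-c2ccc([N+](=O)[O-])cc2)[n:9]1`. Going round that ring, one meets C6, N1, N2, N5 and N9, one carbon and four nitrogens, and the ring as drawn carries no formal charge. No bond has to be made between atoms that stand apart in the reactant: every pair of atoms bonded on the product side is a pair of neighbours on the reactant side. With both breaks the ring is gone, and its five atoms are shared between two molecules. N1 and N2 make up `[N:1]#[N:2]`, and N2-N1 is its triple bond. These two nitrogens have no bond to any other atom on the product side. The other three ring atoms make up the open chain of `COC(=O)[C:6]#[N+:9][N-:5]c1ccc([N+](=O)[O-])cc1`, which runs from C6 through N9 to N5. C6-N9 is drawn there as a triple bond. N9 carries a formal positive charge and N5 a formal negative charge. At the carbon end of this chain, C6 bears a methyl ester group, attached through its carbonyl carbon. At the nitrogen end, N5 bears a phenyl ring with a nitro group para to N5.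

A single level serves throughout, B3LYP-D3(BJ)/def2-SVP in the gas phase, for geometries and harmonic frequencies too; for both reaction energies the reactant side's energy is taken off the product side's: a difference between the separate, relaxed molecules of the two sides; in this class one molecule becomes two; 298.15 K, every species an ideal gas at 1 atm. The correction of this step is -16.2 kcal/mol: its reaction energy is 15.6 kcal/mol in electronic energy and -0.6 kcal/mol in free energy. One molecule ends as two, so vibration has turned into free motion: the entropy term alone comes to -13.3 kcal/mol; the remaining -2.9 kcal/mol of the correction comes from zero-point energy and thermal enthalpy. For the 8,144 computed steps of whatever class in which one molecule becomes two, the largest with 24 non-hydrogen atoms, the median of the corrections is -15.1 kcal/mol and four in five fall between -17.1 kcal/mol and -13.3 kcal/mol; a step of an unknown class can go by this: take 15.1 kcal/mol off its electronic reaction energy, give or take 2.0 kcal/mol. The margin is too narrow for some kinds of splitting, though, which take off about 18 kcal/mol. Set apart as this class, 274 counted steps show a median correction of -16.5 kcal/mol, with -17.2 kcal/mol to -15.7 kcal/mol for four in five; the step told here stands inside that range. Knowing the class sharpens the estimate: take 16.5 kcal/mol off the electronic reaction energy of a further step to reach the one in free energy, margin 0.8 kcal/mol (how far that range reaches from its median); a margin here is on the correction alone, not on the reaction energy's own accuracy. For this step the count of molecules alone leads to 0.5 kcal/mol, the calculation to -0.6 kcal/mol: a gap of 1.1 kcal/mol, inside the count's margin of 2.0 kcal/mol. The class's rule yields 15.6 kcal/mol less 16.5 kcal/mol, that is -0.9 kcal/mol, and leaves 0.3 kcal/mol to the computed -0.6 kcal/mol: inside the class's margin of 0.8 kcal/mol; of the two the class's rule lands nearer.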